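How far along its path does the saddle point of this step lie, and where does it stand among steps of its kind?

Let us begin with the groups on the reacting atoms, and for that we need the reaction as drawn: `C=C[C:4]#[N+:7][O-:1].CN(c1ccccc1)[C:2]#[N:5]>>C=C[c:4]1[n:7][o:1][c:2](N(C)c2ccccc2)[n:5]1`. The step drawn here, read from left to right, is a 1,3-dipolar cycloaddition of a nitrile oxide to a nitrile.

Take the left partner atom by atom: `C=C[C:4]#[N+:7][O-:1]`. C4 carries a vinyl group, and a carbon-carbon double bond stands directly next to this reacting carbon. On its other side C4 is joined by a triple bond to N7, which bears a formal positive charge. N7 is joined by a single bond to O1, which bears a formal negative charge. O1 carries nothing else.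

Now the other partner: `CN(c1ccccc1)[C:2]#[N:5]`. Here C2 and N5 are joined by a triple bond. N5 stands at the end of the chain and carries no group. C2 carries an amine nitrogen, and that nitrogen bears a methyl group and a phenyl group. The amine nitrogen is next to a reacting atom and is not one itself. The vinyl group on C4 and the amine group on C2 both appear again in the product, each on the same carbon.

What has to happen can be read from the ends of the two partners. C4 meets N5, and O1 meets C2. C4-N5 forms, and O1-C2 forms: two new bonds, both between the partners. Look at the product: `C=C[c:4]1[n:7][o:1][c:2](N(C)c2ccccc2)[n:5]1`. There C4 is bonded to N7 and N5, C2 is bonded to N5 and O1, and O1 is bonded to N7. These five atoms now make up one closed ring, with the vinyl group on C4 and the amine group on C2. No pair of bonded atoms is parted. C4-N7 and N5-C2, each drawn triple in its partner, stand as ring bonds in the product, and N7-O1 stands in that ring as well. The formal charges drawn on N7 and O1 are absent from the drawn product. At the saddle point, C4, N5, C2, O1 and N7 form a ring of five atoms.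

At B3LYP-D3(BJ)/def2-SVP in the gas phase: electronic energies, counted from the complex of the two partners; a bond's progress is the share made of its change in Wiberg bond order between the path's two ends. The step has a barrier of 17.1 kcal/mol and a reaction energy of -51.2 kcal/mol. The saddle point in numbers: C4-N5 2.03 Å (bond order 0.31) and O1-C2 2.38 Å (bond order 0.17). There the two forming bonds have come 20% of their way on the mean; in its class, 59 steps computed alike, the median is 21% and eight of ten lie between 19% and 23%: this step lies at the lower edge of that span, within a point of its end. Up to a reaction energy of -52.5 kcal/mol, their median, these steps make up the more downhill half, with saddle points at a median of 20%; the other half at 22%: in this class the bonds have come less far at the saddle points of the more downhill steps; this step is of the less downhill half. From class to class: of the 154 classes computed alike, the third whose median reaction energies are the most downhill (-108.0 kcal/mol to -35.0 kcal/mol) has its classes' saddle points at a median of 26%, the middle third 39%, the third at the uphill end (-10.0 kcal/mol to +38.3 kcal/mol) 51%; this step's class, at -52.5 kcal/mol, is of the first third; for related steps textbooks know this direction, the more downhill the earlier the saddle point, as the Hammond postulate. Within 2 points of the median of this step's class: there lie eight of ten or more of its steps, and so much a next step of the class has to allow for; less far the more downhill that next step is.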